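Notes to self, this step from left to right: `C[Si](C)(C)C[C:4]#[N+:9][CH-:8][C:6](C#N)=[CH2:7]>>C[Si](C)(C)C[C:4]1=[N:9][CH:8]=[C:6](C#N)[CH2:7]1`. As drawn, from left to right, this step is a 1,5-electrocyclisation of a C-vinyl nitrile ylide.

On C4 sits a methylene group that carries the trimethylsilyl group, and that is the one substituent on C4. C4 is joined to N9 by a triple bond, and N9 bears the formal positive charge. N9 is bonded to C8, which has one hydrogen and the formal negative charge. C6 carries the cyano group and is double-bonded to C7, a methylene end with two hydrogens. The reactant is an open chain with two formal charges on adjacent atoms. The product is a neutral molecule with no formal charges, and it holds a five-membered ring with one nitrogen in it. The ring atoms are C4, N9, C8, C6 and C7, the two ends of the old chain being joined by C4-C7, the one new bond. No bond breaks. C6-C7 drops to a single bond. C8-C6 rises to a double bond. C4-N9 is drawn triple on the left and double on the right. In the product C4 has three partners: N9, C7 and the methylene of the side chain. C7 stands between the ring carbons C4 and C6.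

All energies are electronic energies in the gas phase; one set of geometries, optimised at B3LYP-D3(BJ)/def2-SVP, serves both levels; each reaction energy is taken between the reactant and the product, each at its lowest located minimum. From B3LYP-D3(BJ)/def2-SVP to ωB97M-V/def2-TZVP this step's reaction energy goes from -41.3 kcal/mol to -50.8 kcal/mol; that is a shift of -9.5 kcal/mol. Over 145 counted steps of this class, the median shift is -8.9 kcal/mol, with eight of ten between -9.8 kcal/mol and -7.4 kcal/mol; this step is among those counted and lies inside that span. Given a further step of the class, the class's rule gives that step's reaction energy at ωB97M-V/def2-TZVP as the one at B3LYP-D3(BJ)/def2-SVP less 8.9 kcal/mol, usually to within 1.5 kcal/mol (how far that span reaches from its median); the margin is on the shift between the two levels alone, not on how accurate either level is. Applied to this step, the rule turns -41.3 kcal/mol into -50.2 kcal/mol (less 8.9 kcal/mol); the calculation at ωB97M-V/def2-TZVP has -50.8 kcal/mol, a gap of 0.6 kcal/mol, inside the margin; without the median shift the two values lie 9.5 kcal/mol apart.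

How often such an estimate holds was counted on some computed cases of the class; for further cases it may hold less often.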